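`C[N-:1][N+:5]#[C:3]c1ccc(C#N)cc1.[CH2:2]=[O:8]`

Student: Can you walk me along this reaction, from the two molecules to the ring?

Tutor: Gladly, and we start with the ring of five atoms in which the bonds change: N1, N5, C3, O8 and C2. Here is the reaction as drawn: `C[N-:1][N+:5]#[C:3]c1ccc(C#N)cc1.[CH2:2]=[O:8]>>C[N:1]1[N:5]=[C:3](c2ccc(C#N)cc2)[O:8][CH2:2]1`. As drawn, from left to right, this step is a 1,3-dipolar cycloaddition of a nitrile imine to a carbonyl group.

Read the left side atom by atom. In the nitrile imine, N1 carries the methyl group and a negative formal charge. N5, its neighbour, carries a positive formal charge and is joined to C3 by a triple bond. C3 bears a benzene ring, and that ring bears the cyano group. In the other partner, C2 is a methylene end, joined to O8 by a double bond.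

Now read the right side. Two bonds form, C3-O8 and N1-C2, and they close the ring. C3-N5 is drawn double there and triple on the left, and O8-C2 drops to a single bond. The methyl group, the benzene ring and the cyano group are drawn alike on both sides.

So the drawing tells us which atoms end up bonded. It leaves open where the barrier stands on the path and how high it is, and we take those matters as we walk.

We need two conventions for the numbers. Unless something else is named, barriers are counted from the complex of the two partners and given in electronic energy, in the gas phase, at B3LYP-D3(BJ)/def2-SVP. The charges are IAO charges and the bond orders are of Wiberg's kind, in the IAO basis.

Now walk up the path, and keep your eyes on C3-O8 and N1-C2, the two bonds that form. Once 27% of the stretch of the path in which the bonds change lies behind, the electronic energy at B3LYP-D3(BJ)/def2-SVP in the gas phase has come to 4.3 kcal/mol above the complex of the two partners; C3-O8 measures 2.39 Å (bond order 0.10), N1-C2 measures 2.25 Å (0.22).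

Where does the transition state lie? The transition state is reached at 41% of the stretch of the path in which the bonds change.

And how high does it stand? The calculation gives a 5.3 kcal/mol barrier in electronic energy above the complex of the two partners at B3LYP-D3(BJ)/def2-SVP in the gas phase. Beside it stands a 5.4 kcal/mol barrier in electronic energy above the complex of the two partners at ωB97M-V/def2-TZVP//B3LYP-D3(BJ)/def2-SVP in the gas phase.

How far have the two forming bonds come at that point? At the transition state the two forming bonds stand, on average, at 24% of their change in bond order; under 40% counts as early and over 60% as late, so it is early; the per cent of the stretch measures something else, the place on the way. Along the path the bonds change in one stage.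

Now walk on down the other side of the transition state, and look again at the pairs C3-O8 and N1-C2. Once 97% of the stretch of the path in which the bonds change lies behind, the electronic energy at B3LYP-D3(BJ)/def2-SVP in the gas phase has come to 38.7 kcal/mol below the complex of the two partners; C3-O8 measures 1.50 Å (bond order 0.92), N1-C2 measures 1.53 Å (0.94). The point at 97% of that stretch is not the path's end: its energy stands 12.3 kcal/mol above the minimum at the product end of the path. For the whole step the calculation finds a -51.0 kcal/mol reaction energy in electronic energy between the minima at the two ends of the path at B3LYP-D3(BJ)/def2-SVP in the gas phase.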